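Look at the groups on the reacting atoms in this drawing: `COC(=O)[C:3](/[CH:1]=[N:7]/c1ccccc1F)=[N+:5]=[N-:8]>>COC(=O)[c:3]1[cH:1][n:7](-c2ccccc2F)[n:8][n:5]1`. The step drawn here, read from left to right, is a ring closure of an alpha-diazoimine to a 1,2,3-triazole.

What sits where on the left? C3 carries the methyl ester group and the diazo unit, with N5 as the inner nitrogen of that unit and N8 as its end. C1 bears one hydrogen and is double-bonded to N7, the imine nitrogen. N7 carries a phenyl ring with a fluorine ortho to the point of attachment. N8 bears no group at all. Which formal charges do you see? N5 has a plus and N8 a minus, on neighbouring atoms. Now trace the open chain: it runs N7, C1, C3, N5, N8, so its two ends are N7 and N8.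

And on the right? You find one molecule again, a five-membered ring of two carbons and three nitrogens, drawn with no formal charge anywhere. What is new? The bond N7-N8 forms, and this closes the ring. Is any bond gone? None: no pair of atoms bonded on the left stands apart on the right. Write the ring with localised bonds and you can read off the rest of the change. N7-C1 and C3-N5 each drop to a single bond, and C1-C3 rises to a double bond.

Throughout this class one molecule becomes another; geometries, harmonic frequencies and energies are all computed at B3LYP-D3(BJ)/def2-SVP in the gas phase; both reaction energies are differences between the reactant and the product, each at its lowest located minimum, product side less reactant side; each species counts as an ideal gas at 1 atm, 298.15 K. For this step the calculation gives a reaction energy of -13.3 kcal/mol in electronic energy and of -9.9 kcal/mol in free energy: its correction is +3.4 kcal/mol. Zero-point energy and thermal enthalpy give +1.1 kcal/mol of the correction, the entropy term +2.3 kcal/mol. Across all classes, over 14,077 computed steps in which one molecule becomes another (none larger than 26 non-hydrogen atoms), 0.0 kcal/mol is the median correction, and from -1.7 kcal/mol to +2.8 kcal/mol lie four in five; a step of an unknown class can go by its electronic reaction energy alone, give or take 2.8 kcal/mol. The 92 steps counted for this class have their median correction at +3.1 kcal/mol, and four in five of the corrections lie between +2.3 kcal/mol and +3.7 kcal/mol; this step's own correction lies inside that range. The finer rule puts the reaction energy in free energy of a further step of the class at its electronic reaction energy plus 3.1 kcal/mol, margin 0.8 kcal/mol, that range's farthest reach from its median; both margins are on the correction between the two kinds of energy, neither on the level's own error. This step by the coarser rule: -13.3 kcal/mol unchanged, against -9.9 kcal/mol from the calculation, a gap of 3.4 kcal/mol, outside that rule's margin of 2.8 kcal/mol. With the class known, -13.3 kcal/mol plus 3.1 kcal/mol comes to -10.2 kcal/mol, which leaves 0.3 kcal/mol to the computed -9.9 kcal/mol, inside the class's margin of 0.8 kcal/mol; here the class's rule comes nearer.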